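Take the step as drawn, `CN(C)C(=O)[CH:5]=[N+:9]=[N-:3].COC[C:1]#[N:7]>>COC[C:1]1=[N:7][N:3]=[N:9][C@@H:5]1C(=O)N(C)C`, and ask what sits at the reacting atoms. What does C5 carry? One hydrogen and a dimethylamide group, bound through its carbonyl carbon, and beyond them N9, the central nitrogen of the diazo unit, with N3 at its end. And C1? A methoxymethyl group and the triple bond to N7, which carries nothing further. The step drawn here, read from left to right, is a 1,3-dipolar cycloaddition of a diazo compound to a nitrile. Which bonds must change? Two bonds form: C5-C1 joins the diazo carbon to the nitrile carbon, and N3-N7 joins the two terminal nitrogens. C5-N9 drops to a single bond. C1-N7 is drawn triple in the nitrile and double in the product. What is new in the product? A five-membered ring of C1, N7, N3, N9 and C5, closed by the two new bonds. C5 now bears its hydrogen, the dimethylamide group, N9 and C1, and it is drawn as a stereocentre; C1 bears the methoxymethyl group, C5 and N7. Gas phase, electronic energies, barriers from the separated molecules; the geometries come from B3LYP-D3(BJ)/def2-SVP. The barrier of this step: 18.5 kcal/mol at B3LYP-D3(BJ)/def2-SVP; 24.0 kcal/mol at ωB97M-V/def2-TZVP; the move, +5.5 kcal/mol. Over 55 steps of the class, computed alike, that change has a median of +3.6 kcal/mol; its middle eight tenths run from +2.9 kcal/mol to +7.6 kcal/mol: this step lies inside that span. A median move of +3.6 kcal/mol against an allowance of 4.0 kcal/mol: on a next step of this class computed alike the median settles little; the barrier at B3LYP-D3(BJ)/def2-SVP with the median added came within that allowance of the barrier at ωB97M-V/def2-TZVP in eight of ten or more of these steps. With nothing added this step's barrier at B3LYP-D3(BJ)/def2-SVP lies 5.5 kcal/mol from the one at ωB97M-V/def2-TZVP; the class's median brings it to 22.1 kcal/mol, which is 1.9 kcal/mol off: within the allowance. The 55 steps counted include this step.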